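What happens in this step, how high is its barrier, and what do I allow for on a next step of its kind?

Begin with the groups at the reacting atoms, which the drawing gives you: `O=[N+]([O-])c1cc[c:4]([O:8]/[CH:5]=[N:9]/c2ccccc2)cc1>>O=[N+]([O-])c1cc[c:4]([N:9](c2ccccc2)[CH:5]=[O:8])cc1`. The step drawn here, read from left to right, is a Chapman rearrangement.

The reactant, `O=[N+]([O-])c1cc[c:4]([O:8]/[CH:5]=[N:9]/c2ccccc2)cc1`, holds two six-membered carbon rings, one bearing a nitro group and one bearing no substituent. Three atoms link them, O8, C5 and N9, in that sequence. Take each atom in turn. C4 is the carbon of the nitro-bearing ring that carries O8; the nitro group stands directly across the ring from it, and the two ring carbons on either side of C4 each bear one hydrogen. O8 has two neighbours, C4 and C5. C5 bears one hydrogen, with a single bond to O8 and a double bond to N9. N9 bears the unsubstituted ring and no hydrogen. The formal charges, plus on nitrogen and minus on oxygen, lie within the nitro group on both sides of the reaction; O8 and N9 carry none.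

Now read the changes between the two sides. C4-N9 forms and C4-O8 breaks: the nitro-bearing ring is bonded to O8 on the left and to N9 on the right. In the same step, O8-C5 rises to a double bond and C5-N9 drops to a single bond. No hydrogen changes its atom, and neither ring opens. New in the product, `[O:8]=[CH:5][N:9](c1ccccc1)[c:4]1ccc([N+](=O)[O-])cc1`, are N9 with three carbon neighbours, the two rings and C5, and a formyl group, in which C5 keeps its hydrogen and bears O8 as a carbonyl oxygen.

Gas phase, electronic energies, barriers from the reactant at its lowest located minimum; the geometries come from B3LYP-D3(BJ)/def2-SVP. At B3LYP-D3(BJ)/def2-SVP this step's barrier is 40.7 kcal/mol, at ωB97M-V/def2-TZVP 40.4 kcal/mol: a move by -0.3 kcal/mol. Its class, 117 steps computed alike, has a median of +0.3 kcal/mol for that change, with eight of ten from -0.8 kcal/mol to +1.3 kcal/mol: this step lies inside that span. Between B3LYP-D3(BJ)/def2-SVP and ωB97M-V/def2-TZVP the class's median move is small, +0.3 kcal/mol: on a next step of this class computed alike it is the allowance that counts: 1.1 kcal/mol around the barrier at B3LYP-D3(BJ)/def2-SVP with the median added, as in eight of ten or more of these steps. This step's own sum, 41.0 kcal/mol, misses its barrier at ωB97M-V/def2-TZVP by 0.6 kcal/mol: within the allowance; taken as it is, the barrier at B3LYP-D3(BJ)/def2-SVP misses that at ωB97M-V/def2-TZVP by 0.3 kcal/mol; this step is one of the 117 steps counted.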